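Notes on one step. What the forecaster could see: the structures, the bonds that change, the level and the medium. What it could not see: any number from the calculation.

The step as drawn: `CC(=O)[CH:2]=[N+:5]=[N-:9].CCC[C:4](C)=[CH2:3]>>CCC[C@@:4]1(C)[N:9]=[N:5][C@H:2](C(C)=O)[CH2:3]1`. As drawn, from left to right, this step is a 1,3-dipolar cycloaddition of a diazo compound to an alkene. Partner A is `CC(=O)[CH:2]=[N+:5]=[N-:9]`, which bears C2, N5 and N9, and partner B is `[CH2:3]=[C:4](C)CCC`, which bears C3 and C4.

Reading the drawing first. C2 carries the acetyl group and is bonded to N5, and N9 is the terminal nitrogen. C3 is the methylene end of the alkene, and C4 carries a methyl group and a propyl group. C2-C3 and N9-C4 form in this step, and a ring of five atoms closes: C2, C3, C4, N9 and N5. C2-N5 drops to a single bond, and so does C3-C4.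

The forecaster reasoned that N9-C4 would trail C2-C3 at the saddle point because C4 was becoming a ring carbon with two alkyl groups. It expected C2-C3 to be the shorter of the two forming bonds, with N9-C4 clearly longer. The forecaster concluded that the saddle point should sit early because both forming bonds should still be long. The forecaster reasoned that the free-energy barrier should combine an electronic cost with an entropic penalty for bringing two molecules together.

Questions for the calculation: how long are the two forming bonds at the saddle point, how far along is the path there, and how high is the climb?

The path runs in one stage. The acetyl group at the saddle point is s-trans: its oxygen lies on the side of its bond to C2 away from the double bond C2-N5. Now the lengths. The optimised saddle point has C2-C3 at 2.23 Å at the transition state. The forecast of 2.25 Å for C2-C3 turned out 0.02 Å too long, which counts as a hit. The other forming bond stands at N9-C4 at 2.21 Å. The forecast of 2.60 Å for N9-C4 turned out 0.39 Å too long. The finished ring has C2-C3 at 1.54 Å at the product end of the path and N9-C4 at 1.50 Å.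

Next, the electronic picture of the same structure, where by bond order is meant the Wiberg bond order in the IAO basis, by charge the IAO charge, at B3LYP-D3(BJ)/def2-SVP. The saddle point carries C2-C3 with a bond order of 0.36 at the transition state and N9-C4 with a bond order of 0.32. Beside them stand C2-N5 with a bond order of 1.23, C3-C4 with a bond order of 1.52 and N5-N9 with a bond order of 2.25. In terms of progress, C2-C3 has made 37% of its change in bond order, and N9-C4 has made 33% of its change in bond order. The two forming bonds have made 35% of their change in bond order on average. C2-C3 and N9-C4 are about equally far along at the transition state. On the position along the path: the blind forecast that the transition state would be early holds: the saddle point is early. The split of charge between the two molecules comes to a net charge of -0.01 e on partner A at the transition state and a net charge of 0.01 e on partner B at the transition state.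

Now the energies. Here the level is B3LYP-D3(BJ)/def2-TZVP//B3LYP-D3(BJ)/def2-SVP in the gas phase, energies are told in free energy (low modes after Grimme, 1 atm) and a barrier is measured from the separated molecules, save where something else is named. First comes the electronic cost, split by partner. The 24.2 kcal/mol of electronic energy to distort partner A, the 8.7 kcal/mol of electronic energy to distort partner B and the electronic interaction energy of -16.8 kcal/mol between them add up to the barrier of 16.1 kcal/mol in electronic energy above the separated molecules at B3LYP-D3(BJ)/def2-SVP in the gas phase.

Two checks on the medium are worth keeping. Going from the gas phase to a conductor-like polarizable continuum model of acetonitrile at B3LYP-D3(BJ)/def2-SVP, in electronic energy, raises the barrier, counted from the separated molecules, by 1.4 kcal/mol. Going from the gas phase to a conductor-like polarizable continuum model of toluene at B3LYP-D3(BJ)/def2-SVP, in electronic energy, moves the barrier, counted from the separated molecules, by 0.8 kcal/mol: the two values count as about the same.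

For the overall step, the calculation has a reaction energy of -4.2 kcal/mol at B3LYP-D3(BJ)/def2-TZVP//B3LYP-D3(BJ)/def2-SVP in the gas phase, in free energy (low modes after Grimme, 1 atm), between the separate, relaxed molecules of the two sides.

Last comes the climb itself, across several functionals. One set of structures, the saddle point and the minima on both sides as optimised at B3LYP-D3(BJ)/def2-SVP, gives a barrier in free energy (low modes after Grimme, 1 atm) above the separated molecules in the gas phase of 30.6 kcal/mol at B3LYP-D3(BJ)/def2-SVP, 36.5 kcal/mol at M06-2X/def2-TZVP, 30.0 kcal/mol at PBE0-D3(BJ)/def2-SVP, 34.2 kcal/mol at ωB97X-D/6-311+G(d,p) and 33.5 kcal/mol at B3LYP-D3(BJ)/def2-TZVP. The blind forecast of 29.5 kcal/mol for the barrier in free energy (low modes after Grimme, 1 atm) above the separated molecules at B3LYP-D3(BJ)/def2-TZVP//B3LYP-D3(BJ)/def2-SVP in the gas phase turned out 4.0 kcal/mol too low. For steps of this kind the more reliable ωB97M-V/def2-TZVP puts the reaction energy about 11 kcal/mol lower than B3LYP-D3(BJ)/def2-TZVP does, which would make it about -15 kcal/mol in free energy for this step.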